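The forecaster could see the drawn structures, the list of bonds that change, and the level and medium of the calculation. It could see no energy, no length and no bond order. The reaction is `C=[CH:5][C@@H:4](O)[C@H:8](C)[NH2:2]>>C/[CH:8]=[CH:4]/O.C=[CH:5][NH2:2]`. The reactant `C=[CH:5][C@@H:4](O)[C@H:8](C)[NH2:2]` carries a vinyl group and a hydroxyl group on C4, and a methyl group and the amino nitrogen N2 on the neighbouring C8. The products are `C/[CH:8]=[CH:4]/O` and `C=[CH:5][NH2:2]`. Between the two drawings N2-C5 forms, C4-C5 breaks and C8-N2 breaks, and C4-C8 rises to a double bond. The four reacting atoms N2, C5, C4 and C8 make up a ring of four at the saddle point.

The forecaster reasoned that a thermal rearrangement through four centres should suffer from poor orbital overlap. It reasoned that the amine would have to twist over to the vinyl group, so that the barrier should lie above those of ordinary ene steps. The forecaster thought that the hydroxyl group on C4 would give the new double bond some support, and that the nitrogen could steady positive character on C5. It thought that the methyl group on C8 would help as the bond to nitrogen stretches. In the forecaster's view none of these effects should bring the barrier down much. For the geometry, the forecaster expected both breaking bonds to be stretched a good deal while still interacting. The forecaster judged that bond breaking and bond making should be roughly in balance, and that the products would be only moderately stabilised. It concluded that the transition state should be central.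

Now the geometry of the four-membered ring. The calculation gives lengths of 1.52 Å for N2-C5 and 1.69 Å for C4-C5 and 1.91 Å for C8-N2 at the transition state. A word on terms comes next: by bond order is meant the Wiberg bond order in the IAO basis, by charge the IAO charge, at B3LYP-D3(BJ)/def2-SVP on the data set's geometries. In those terms the calculation gives an N2-C5 bond order of 0.88 at the transition state, a C4-C5 bond order of 0.73 and a C8-N2 bond order of 0.53. For the bond that turns into the double bond of the enol it gives a C4-C8 bond order of 1.09. On the two breaking bonds: the bond order of C8-N2 at the transition state, 0.53, is smaller than that of C4-C5, 0.73. On how far each bond has changed: N2-C5 has made 75% of its change in bond order at the transition state, C4-C5 has made 27% of its change in bond order, and C8-N2 has made 48% of its change in bond order. Bond making thus runs ahead of bond breaking, whereas the forecaster had expected a rough balance. Over the set, on average the three forming and breaking bonds stand at 50% of their change in bond order, and the calculation gives a synchronicity of 0.75 at the transition state. For the charges the calculation gives a charge of -0.37 e on N2 at the transition state and a charge of -0.05 e on C8.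

The remaining question is how high the saddle point stands. A convention for the energies: unless something else is named, an energy here is an electronic energy at B3LYP-D3/TZVP in the gas phase, and a barrier is counted from the reactant as the data set optimised it on its own. Bond orders and charges are ours, at B3LYP-D3(BJ)/def2-SVP on the geometries of the RGD1 data set; the energies are that set's own, at B3LYP-D3/TZVP; the set assigned the saddle point to this reaction with a trained classifier, and it reports no path followed from it at a DFT level. The calculation gives an 81.2 kcal/mol barrier in electronic energy at B3LYP-D3/TZVP in the gas phase (above the reactant as the data set optimised it on its own). For the two sides it gives a 16.6 kcal/mol reaction energy in electronic energy at B3LYP-D3/TZVP in the gas phase (between the molecules of the two sides, each as the data set optimised it on its own). For the way back it gives a 64.5 kcal/mol reverse barrier in electronic energy at B3LYP-D3/TZVP in the gas phase (above the separate products, each as the data set optimised it on its own).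

That leaves the four items to set against the calculation. On the height: the blind forecast of 55.0 kcal/mol for the barrier in electronic energy at B3LYP-D3/TZVP in the gas phase (above the reactant as the data set optimised it on its own) came out 26.2 kcal/mol too low. On the carbon-carbon bond that breaks: the blind forecast of 2.15 Å for C4-C5 at the transition state came out 0.46 Å too long. On the carbon-nitrogen bond that breaks: the forecast of 2.05 Å for C8-N2 came out 0.14 Å too long, which counts as a hit. On the place of the saddle point: the blind forecast that the transition state would be central holds: the saddle point is central.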